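Begin at the reactant end of the path, before any bond has started to change: `C/[CH:7]=[N+:4](/C)[O-:6].CS(=O)(=O)[C:2]#[N:1]>>CS(=O)(=O)[C:2]1=[N:1][C@@H:7](C)[N:4](C)[O:6]1`. As drawn, from left to right, this step is a 1,3-dipolar cycloaddition of a nitrone to a nitrile.

What do you have in front of you on the left? Two separate molecules. Take the nitrone. Its reacting atoms are the chain C7, N4, O6. C7 and N4 are joined by a double bond, N4 and O6 by a single bond, and the formal charges stand on that chain: plus on N4, minus on O6. What does each of these atoms carry? C7 bears one methyl group and one hydrogen. N4 bears one methyl group. O6 is a terminal oxygen and bears nothing further.

Now the nitrile. N1 and C2 share a triple bond, and N1 is the terminal atom. C2 bears the methylsulfonyl group, so its neighbour on that side is a sulfur atom with two oxygens and a methyl group of its own.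

Which atoms meet? Follow the labels across to the right. C7-N1 is a new bond. O6-C2 is a new bond. These are the two bonds that form, and as drawn no bond breaks. The carbon end of the nitrone goes to the nitrogen of the nitrile, and the oxygen end of the nitrone goes to the carbon of the nitrile.

And the bonds that were already there? C7-N4 drops to a single bond. N1-C2 is drawn triple on the left and double on the right. The formal charges on N4 and O6 are gone from the drawing of the product.

Walk around the product: C2, N1, C7, N4, O6, and back to C2. That is a five-membered ring. C2 still bears the methylsulfonyl group. C7 has four different neighbours, namely a hydrogen, a methyl group, N1 and N4, and it is drawn with a defined configuration. N4 still bears its methyl group.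

At the saddle point the reacting atoms form a ring of five atoms. How far have the two new bonds come there, and where does this step stand among its like?

Counted from the complex of the two partners, the energies are electronic, at B3LYP-D3(BJ)/def2-SVP in the gas phase; how far a bond has come is measured by the share made of its change in Wiberg bond order from end to end of the path. The barrier comes to 15.3 kcal/mol, the reaction energy to -15.9 kcal/mol. The saddle point has C7-N1 at 2.12 Å (bond order 0.35) and O6-C2 at 1.80 Å (bond order 0.48). There the two forming bonds have come 40% of their way on the mean; in its class, 57 steps computed alike, the median is 40% and eight of ten lie between 36% and 42%: this step lies inside that span. Halved at the median of their reaction energies, -16.6 kcal/mol, these steps show a median of 39% at the saddle points of the more downhill half and of 41% in the other half: in this class the bonds have come less far at the saddle points of the more downhill steps; this step is of the less downhill half. Three classes computed alike, in the order of their median reaction energies, each with that median and with the median of how far the bonds have come at its saddle points: a retro-Diels-Alder loss of dinitrogen from the bicyclic adduct of an azine and an alkene, 214 steps: -35.3 kcal/mol, 39%; this step's class, 57 steps: -16.6 kcal/mol, 40%; a four-centre elimination of a hydrogen halide, 60 steps: +14.1 kcal/mol, 50%. In this step's class the bonds have come within 4 points of the class's median in eight of ten or more of the steps: so much to allow for on a next step of the class; less far the more downhill that next step is.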